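Two molecules differ in one group: `CO[C:9]([O:2][C@@H:3](c1ccccn1)[CH:6]=[CH2:1])=[CH2:5]` carries a 2-pyridyl ring on C3, and `CO[C:9]([O:2][C@@H:3](C(C)=O)[CH:6]=[CH2:1])=[CH2:5]` carries an acetyl group in the same place. In both, C3 also holds O2 and the vinyl unit C6 and C1. O2 leads on to C9, which bears a methoxy group and the methylene end C5.

Drawn for the 2-pyridyl member, the reaction is `CO[C:9]([O:2][C@@H:3](c1ccccn1)[CH:6]=[CH2:1])=[CH2:5]>>CO[C:9](=[O:2])[CH2:5][CH2:1]/[CH:6]=[CH:3]/c1ccccn1`. O2-C3 breaks and C5-C1 forms. C9-O2 rises to a double bond, and so does C3-C6, while C5-C9 and C1-C6 drop to single bonds. The group that varies sits directly on C3, an atom that loses a bond.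

What should such a group do to the barrier? The forecaster reasoned that O2-C3 would break ahead of C5-C1. It pictured negative charge gathering on O2 and positive character spreading over C3, C6 and C1. It expected the pi system of the 2-pyridyl ring to take up that positive character. The forecaster thought the acetyl group would pull electron density away from C3 and raise the barrier. It guessed that the 2-pyridyl member would have the lower barrier and put a figure on the gap.

Unless something else is named, barriers are counted from the reactant at its lowest located minimum and given in electronic energy, in the gas phase, at ωB97M-V/def2-TZVP//B3LYP-D3(BJ)/def2-SVP. The blind forecast that the 2-pyridyl member would have the lower barrier holds: the barrier in electronic energy above the reactant at its lowest located minimum at ωB97M-V/def2-TZVP//B3LYP-D3(BJ)/def2-SVP in the gas phase for the acetyl member, 26.1 kcal/mol, is higher than that for the 2-pyridyl member, 24.7 kcal/mol. On the size of the gap, the blind forecast of 3.0 kcal/mol for the gap by which the 2-pyridyl member would lie below the other, both barriers taken in electronic energy above the reactant at its lowest located minimum at ωB97M-V/def2-TZVP//B3LYP-D3(BJ)/def2-SVP in the gas phase, came out 1.6 kcal/mol too large, which counts as a hit.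

The barrier in electronic energy above the reactant at its lowest located minimum at ωB97M-V/def2-TZVP//B3LYP-D3(BJ)/def2-SVP in the gas phase of the acetyl member lies 1.4 kcal/mol above that of the 2-pyridyl member.

What do the two transition states look like? Each has its reacting atoms in a ring of six atoms, in a boat shape. In the acetyl member the carbonyl group on C3 is s-cis, with its oxygen on the same side of its bond to C3 as the forming double bond C3-C6.

How far has each bond come? By bond order is meant the Wiberg bond order in the IAO basis, at B3LYP-D3(BJ)/def2-SVP. The bond that touches the varied group is O2-C3, and the bond to set beside it is C5-C1. At the transition state of the 2-pyridyl member, O2-C3 is further along than C5-C1. At the transition state of the acetyl member, O2-C3 is further along than C5-C1.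

Placing the two members next to each other, the two members are about the same in the C5-C1 distance, the O2-C3 distance, the share of its change in bond order that C5-C1 has made and the share of its change in bond order that O2-C3 has made, all at the transition state. As for the position on the path, the transition state is early in both members.

Where does the step end? The reaction energy in electronic energy between the reactant and the product, each at its lowest located minimum at ωB97M-V/def2-TZVP//B3LYP-D3(BJ)/def2-SVP in the gas phase for the 2-pyridyl member, -38.5 kcal/mol, and that for the acetyl member, -38.2 kcal/mol, are about the same.

And the two barriers at the level of the geometries? The barrier in electronic energy above the reactant at its lowest located minimum at B3LYP-D3(BJ)/def2-SVP in the gas phase for the acetyl member, 18.8 kcal/mol, is higher than that for the 2-pyridyl member, 17.4 kcal/mol.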